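I look at the step as drawn: `Cl[c:5]1o[cH:3][cH:7][cH:1]1.Fc1cccc([CH:8]=[O:2])c1>>Fc1cccc([C@@H:8]2[C@:5]3(Cl)O[C@@H:3]([CH:7]=[CH:1]3)[O:2]2)c1`. C5 carries the chlorine and the ring oxygen. C3 carries a hydrogen and that same ring oxygen. C1 and C7 lie between them and each bears a hydrogen. C8 is the aldehyde carbon, with a hydrogen and the fluorinated benzene ring on it, and O2 is double-bonded to C8.

I commit to the bond changes now. Two bonds form, C5-C8 and C3-O2. C8-O2 drops to a single bond. C5-C1 and C7-C3 drop to single bonds, and C1-C7 rises to a double bond. The ring oxygen then bridges C5 and C3 in the product.

The step drawn here, read from left to right, is a hetero-Diels-Alder reaction of a diene with a heterodienophile.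

The saddle point and the minima on both sides were optimised at B3LYP-D3(BJ)/def2-SVP, and every other level here is a single point on those geometries. At the saddle point the reacting atoms form a ring of six atoms, and the shape is exo.

Three questions are open. How high is the barrier at the geometry's own level? What is the reaction energy there? How far do these numbers differ from level to level?

I start at the geometry's own level. Unless something else is named, an energy here is an electronic energy at B3LYP-D3(BJ)/def2-SVP in the gas phase and a barrier is counted from the separated molecules. The calculation assigns this step a 23.8 kcal/mol barrier at B3LYP-D3(BJ)/def2-SVP in the gas phase, in electronic energy, above the separated molecules. The two sides stand apart by a reaction energy of 7.1 kcal/mol at B3LYP-D3(BJ)/def2-SVP in the gas phase, in electronic energy, between the separate, relaxed molecules of the two sides.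

Those are my reference values. I take the other functionals one after another, and within each functional the basis sets one after another.

Here comes the next functional, with the first basis set. The step now carries a 19.9 kcal/mol barrier at PBE0-D3(BJ)/def2-SVP//B3LYP-D3(BJ)/def2-SVP in the gas phase, in electronic energy, above the separated molecules. For the two sides I note a reaction energy of -0.5 kcal/mol at PBE0-D3(BJ)/def2-SVP//B3LYP-D3(BJ)/def2-SVP in the gas phase, in electronic energy, between the separate, relaxed molecules of the two sides. Set against B3LYP-D3(BJ)/def2-SVP, PBE0-D3(BJ)/def2-SVP//B3LYP-D3(BJ)/def2-SVP lowers the barrier, counted from the separated molecules, by 3.9 kcal/mol; both barriers are in electronic energy in the gas phase.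

I keep that functional and change the basis set. The step now carries a 23.0 kcal/mol barrier at PBE0-D3(BJ)/def2-TZVP//B3LYP-D3(BJ)/def2-SVP in the gas phase, in electronic energy, above the separated molecules. For the two sides I note a reaction energy of 2.5 kcal/mol at PBE0-D3(BJ)/def2-TZVP//B3LYP-D3(BJ)/def2-SVP in the gas phase, in electronic energy, between the separate, relaxed molecules of the two sides. Set against B3LYP-D3(BJ)/def2-SVP, PBE0-D3(BJ)/def2-TZVP//B3LYP-D3(BJ)/def2-SVP moves the barrier, counted from the separated molecules, by 0.8 kcal/mol: the two values count as about the same; both barriers are in electronic energy in the gas phase.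

Now a different functional, again with both basis sets. I write down a 25.5 kcal/mol barrier at ωB97X-D/def2-SVP//B3LYP-D3(BJ)/def2-SVP in the gas phase, in electronic energy, above the separated molecules. Beside it goes a reaction energy of 3.0 kcal/mol at ωB97X-D/def2-SVP//B3LYP-D3(BJ)/def2-SVP in the gas phase, in electronic energy, between the separate, relaxed molecules of the two sides. Set against B3LYP-D3(BJ)/def2-SVP, ωB97X-D/def2-SVP//B3LYP-D3(BJ)/def2-SVP raises the barrier, counted from the separated molecules, by 1.7 kcal/mol; both barriers are in electronic energy in the gas phase.

I change the basis set once more. I write down a 29.2 kcal/mol barrier at ωB97X-D/def2-TZVP//B3LYP-D3(BJ)/def2-SVP in the gas phase, in electronic energy, above the separated molecules. Beside it goes a reaction energy of 6.9 kcal/mol at ωB97X-D/def2-TZVP//B3LYP-D3(BJ)/def2-SVP in the gas phase, in electronic energy, between the separate, relaxed molecules of the two sides. Set against B3LYP-D3(BJ)/def2-SVP, ωB97X-D/def2-TZVP//B3LYP-D3(BJ)/def2-SVP raises the barrier, counted from the separated molecules, by 5.4 kcal/mol; both barriers are in electronic energy in the gas phase.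

One functional remains, with one basis set. Its entry for the step is a 24.9 kcal/mol barrier at ωB97M-V/def2-TZVP//B3LYP-D3(BJ)/def2-SVP in the gas phase, in electronic energy, above the separated molecules. Next to that stands a reaction energy of 1.6 kcal/mol at ωB97M-V/def2-TZVP//B3LYP-D3(BJ)/def2-SVP in the gas phase, in electronic energy, between the separate, relaxed molecules of the two sides. Set against B3LYP-D3(BJ)/def2-SVP, ωB97M-V/def2-TZVP//B3LYP-D3(BJ)/def2-SVP raises the barrier, counted from the separated molecules, by 1.1 kcal/mol; both barriers are in electronic energy in the gas phase.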